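Note to self on this pair, starting from the drawings `CO[CH:3](OC)[C:4](=O)[N:1]=[N+:2]=[N-:9]` and `[N-:9]=[N+:2]=[N:1][C:4](=O)[C:3](F)(F)F`. Both have a carbonyl carbon, C4, bonded to the azide chain N1, N2, N9 and to one further carbon, C3. Only the groups on C3 differ: two methoxy groups and a hydrogen in the dimethoxymethyl member, three fluorines in the trifluoromethyl member. The labelled step for the dimethoxymethyl member is `CO[CH:3](OC)[C:4](=O)[N:1]=[N+:2]=[N-:9]>>CO[CH:3](OC)[N:1]=[C:4]=O.[N:2]#[N:9]`. Read off the drawing, C3-N1 forms, C3-C4 breaks and N1-N2 breaks, with N2 and N9 leaving as dinitrogen. C4-N1 rises to a double bond, and N2-N9 to a triple bond. So the varied groups sit on the very atom that swaps one bond partner for another.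

From the structures the forecaster pictured C3 carrying some positive character during the move toward N1. The two oxygens of the dimethoxymethyl group should donate lone pairs into that centre. The three fluorines should pull electron density off C3 and should make C3-C4 reluctant to stretch. The forecaster concluded that the dimethoxymethyl member would have the lower barrier. It guessed a size for the gap too.

Barriers are counted from the reactant at its lowest located minimum; unless something else is named they are given in electronic energy, in the gas phase, at ωB97M-V/def2-TZVP//B3LYP-D3(BJ)/def2-SVP. For the two barriers, the blind forecast that the dimethoxymethyl member would have the lower barrier holds: the barrier in electronic energy above the reactant at its lowest located minimum at ωB97M-V/def2-TZVP//B3LYP-D3(BJ)/def2-SVP in the gas phase for the dimethoxymethyl member, 29.9 kcal/mol, is lower than that for the trifluoromethyl member, 32.3 kcal/mol. The blind forecast of 8.0 kcal/mol for the gap by which the dimethoxymethyl member would lie below the other, both barriers taken in electronic energy above the reactant at its lowest located minimum at ωB97M-V/def2-TZVP//B3LYP-D3(BJ)/def2-SVP in the gas phase, came out 5.6 kcal/mol too large. Going from the dimethoxymethyl group to the trifluoromethyl group on C3, the barrier in electronic energy above the reactant at its lowest located minimum at ωB97M-V/def2-TZVP//B3LYP-D3(BJ)/def2-SVP in the gas phase of the trifluoromethyl member lies 2.4 kcal/mol above that of the dimethoxymethyl member. For comparison, the barrier in electronic energy above the reactant at its lowest located minimum at B3LYP-D3(BJ)/def2-SVP in the gas phase for the trifluoromethyl member, 41.0 kcal/mol, is higher than that for the dimethoxymethyl member, 33.9 kcal/mol.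

Now the saddle points, one bond at a time. Charges are IAO charges and bond orders are Wiberg bond orders in the IAO basis, at B3LYP-D3(BJ)/def2-SVP. The change on C3 makes me ask about the two bonds at that atom, each set beside N1-N2. N1-N2 is further along than C3-N1 at the transition state of the dimethoxymethyl member, and at the transition state of the dimethoxymethyl member, N1-N2 is further along than C3-C4. Turning to the trifluoromethyl group, at the transition state of the trifluoromethyl member, N1-N2 is further along than C3-N1, and at the transition state of the trifluoromethyl member, C3-C4 is less advanced than N1-N2.

Next, all three bonds at once: the mean share of their change in bond order that the three forming and breaking bonds have made at the transition state of the trifluoromethyl member, 38%, is larger than that at the transition state of the dimethoxymethyl member, 31%. The transition state is early in both members. The two members are about the same in the charge on C4 and the synchronicity, all at the transition state. At the product end of the step, the reaction energy in electronic energy between the separate, relaxed molecules of the two sides at ωB97M-V/def2-TZVP//B3LYP-D3(BJ)/def2-SVP in the gas phase for the dimethoxymethyl member, -62.0 kcal/mol, is higher than that for the trifluoromethyl member, -64.9 kcal/mol.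

Back at the saddle points, the atom carrying the varied groups comes up: the charge on C3 at the transition state of the trifluoromethyl member, 0.80 e, is more positive than that at the transition state of the dimethoxymethyl member, 0.28 e. For the azide nitrogen that departs, the charge on N2 at the transition state of the dimethoxymethyl member, 0.16 e, is more positive than that at the transition state of the trifluoromethyl member, 0.12 e. N1 is the atom that receives C3, and there the charge on N1 at the transition state of the trifluoromethyl member, -0.21 e, is more positive than that at the transition state of the dimethoxymethyl member, -0.30 e. Does the charge on N1 go along with the barrier here?

In this pair the lower barrier in electronic energy above the reactant at its lowest located minimum at ωB97M-V/def2-TZVP//B3LYP-D3(BJ)/def2-SVP in the gas phase goes with the more negative charge on N1 at the transition state.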